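First question for these notes: how high is the barrier when one ring system swings past the other in this molecule?

`c1cc[cH:2][c:4]2[c:6](-[c:10]3[c:5](c4c(c(COCc5ccc(cc5)C(C)C)[cH:1]3)cccn4)[OH:7])[cH:3]ncc12`

Reading the drawing, the moving part is the single bond C6-C10, joining a carbon of the hydroxyquinoline to a carbon of the isoquinoline. A benzyl ether arm with an isopropyl group hangs off the far side of the quinoline. No bond forms or breaks: this is a biaryl-type turn through the plane. Around C6-C10, C5 bears a hydroxy group, C1 bears a hydrogen, C4 belongs to a fused ring and C3 bears a hydrogen. The structures and energies were taken from a neural network potential, OrbMol v2.

The forecast came first, from the drawing alone. The forecaster took the passage of C4 past C1 and saw two contacts to endure: H2, the peri hydrogen of the fused ring, against H1, as in a phenylnaphthalene, and H3 against the hydroxyl oxygen. That pairing looked like the easier one, since the opposite passage would drive the peri hydrogen into the oxygen. The forecaster kept the hydroxyl hydrogen aimed at the quinoline nitrogen in its internal hydrogen bond, which left only the oxygen's lone pairs facing H3, and H3, beside the isoquinoline nitrogen and somewhat acidic, seemed partly attracted, though oxygen still outsized hydrogen. Ring bending and stretching of C6-C10 were counted on to relieve part of the strain, which put the barrier somewhat above the plain peri case. The benzyl ether arm and the isopropyl group were written off as remote spectators. The start was pictured as strongly twisted but short of perpendicular, with some conjugation surviving.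

Time to hold those notes up against the calculation. At the saddle point C4 faces C1 and C3 faces C5. The potential mimics ωB97M-V in def2-TZVPD. The twist about C6-C10 reads 11° at the saddle, against about 60° at the start and about 70° at the end. Barriers start from the first minimum, as gas-phase electronic energy. It returns a barrier of 15.7 kcal/mol. The barrier rests on a single initial conformer. End minus start comes to 0.7 kcal/mol, and the two count as level. The forecast of 13.0 kcal/mol for the barrier turned out 2.7 kcal/mol too low.

On to the geometry. At the transition state, where C4 meets C1, H2···H1 is down to 1.61 Å. On the edge where C3 faces C5, the closest contact at the saddle point is H3···O7 at 1.98 Å. At the transition state C6-C10 comes to 1.50 Å; it is 1.48 Å at the start and 1.49 Å at the end. The angle C4-C6-C10 goes from 122° at the start to 127° in the transition structure and to 122° at the end. The torsion angle C4-C6-C10-C5 is 164° in the transition state. The guess of 63° for the twist at the start was about 3° too wide. Only this passage was computed, not the one that brings C4 past C5.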